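On seeing `N[c:7]1[cH:2][nH][c:5](O)[c:6]1N` drawn beside `N[C:7]1=[C:6](N)[C:5]2(O)N[CH:2]12`, the forecaster thought of a valence isomerization in which a five-membered ring would be collapsed into a fused bicyclic skeleton. The drawn structures show what has to happen. C5 and C2 are the two carbons bonded to the ring nitrogen. C5 carries the hydroxy group, C2 carries a hydrogen, and C6 and C7 each carry an amino group. In the product the new bond C5-C2 forms across the ring. It closes a three-membered ring made of C5, C2 and the nitrogen, and it leaves a four-membered ring made of C5, C6, C7 and C2. No atom is transferred and no bond breaks.

The forecaster reasoned that the delocalized electrons of the ring would have to be gathered into one localized double bond and one new single bond. It reasoned that a closure across the ring of this kind would get no help from orbital symmetry. The transition state was expected to pay for the lost delocalization and for the onset of two small fused rings. The forecaster judged that the hydroxy and amino groups would take something off this cost, and it thought that they could not make the process cheap. The product was expected to lie high above the reactant. The forecaster concluded that the transition state should therefore look like the product, and that the new bond should already be close to its final length there.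

The geometry of the saddle point comes into view at the new bond. The calculation gives C5-C2 measuring 1.91 Å at the transition state, and the same bond appears as C5-C2 measuring 1.48 Å at the product end of the path. On this distance: the blind forecast of 1.98 Å for C5-C2 at the transition state came out 0.07 Å too long, which counts as a hit. Even so, the new bond is further from its final length there than the forecaster's qualitative argument suggested. The saddle point carries a single imaginary frequency of 419i cm-1, and the path has a single stage.

How far has the electronic rearrangement come at this geometry? A convention is needed here: by bond order is meant the Wiberg bond order in the IAO basis, by charge the IAO charge, at B3LYP-D3(BJ)/def2-SVP. The calculation gives C5-C2 with a bond order of 0.48 at the transition state, and C5-C2 stands at 46% of its change in bond order. Around the four-membered ring the calculation gives C5-C6 with a bond order of 0.97, C6-C7 with a bond order of 1.50 and C7-C2 with a bond order of 1.02. The two carbons that join can also be followed by their charges. The calculation puts C5 with a charge of 0.24 e at the reactant end of the path and C5 with a charge of 0.37 e at the transition state. For the other carbon it gives C2 with a charge of -0.20 e at the reactant end of the path and C2 with a charge of -0.32 e at the transition state. On the position of the saddle point along the path: the blind forecast that the transition state would be late does not hold: the saddle point is central.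

What remains is the cost in energy. For everything that comes now, energies are given in electronic energy at ωB97M-V/def2-TZVP//B3LYP-D3(BJ)/def2-SVP in the gas phase, unless something else is named, and a barrier is counted from the minimum at the reactant end of the path. The two ends of the path are separated by a reaction energy of 61.6 kcal/mol in electronic energy between the minima at the two ends of the path at ωB97M-V/def2-TZVP//B3LYP-D3(BJ)/def2-SVP in the gas phase. For the climb to the saddle point the calculation gives an 80.6 kcal/mol barrier in electronic energy above the minimum at the reactant end of the path at ωB97M-V/def2-TZVP//B3LYP-D3(BJ)/def2-SVP in the gas phase. On this height: the blind forecast of 58.0 kcal/mol for the barrier in electronic energy above the minimum at the reactant end of the path at ωB97M-V/def2-TZVP//B3LYP-D3(BJ)/def2-SVP in the gas phase came out 22.6 kcal/mol too low.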